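A: Take `COc1ccc(C(=O)[C:7](CN2CCC(Cc3ccccc3)CC2)=[CH2:5])cc1.C[C:4](C)C>>COc1ccc(C(=O)[C:7](CN2CCC(Cc3ccccc3)CC2)[CH2:5][C:4](C)(C)C)cc1`. C7 carries the carbonyl group of the para-methoxyphenyl ketone and a methylene arm that reaches a ring nitrogen. C5 is a bare methylene end, double-bonded to C7. C4 is the central carbon of the tert-butyl radical and bears three methyl groups.

B: Which bonds change?

A: C5-C4 forms, and C5-C7 drops to a single bond. This is an addition of a carbon radical to the methylene end of an alkene that bears a carbonyl group.

B: What would one expect from the structures?

A: The forecaster reasoned that the tert-butyl radical is nucleophilic and that the conjugated ketone makes the alkene poor in electrons. It expected charge transfer from the radical into the enone to lower the barrier. The forecaster argued that the radical must pyramidalize, and it expected the para-methoxy group to weaken the acceptor slightly. It also reasoned that part of the attraction between the partners must be given back, so the barrier should stay clear of the very lowest values. The addition should release energy, so the transition state should be early and the forming bond should stay long.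

B: What does the transition state look like?

A: At the saddle point the calculation has a C5-C4 distance of 2.35 Å at the transition state, with a C5-C7 distance of 1.36 Å at the transition state. The forecast of 2.37 Å for C5-C4 turned out 0.02 Å too long.

B: And on either side of it?

A: The reactant shows a C5-C7 distance of 1.33 Å at the reactant end of the path. The product side has a C5-C4 distance of 1.57 Å at the product end of the path, beside a C5-C7 distance of 1.49 Å at the product end of the path.

B: How high is the barrier?

A: For the energies, numbers mean electronic energy, gas phase, with barriers from the complex of the two partners, unless said otherwise. Geometries and energies were computed with OrbMol v2, a neural network potential. The step has a barrier of 4.4 kcal/mol. On the height, the blind forecast of 6.5 kcal/mol for the barrier turned out 2.1 kcal/mol too high. Only one starting conformer was followed.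

B: And where does the product lie?

A: The step closes with a reaction energy that comes to -24.6 kcal/mol between the minima at the two ends of the path. The potential was trained to reproduce ωB97M-V/def2-TZVPD results.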